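The first thought on seeing the two molecules would go to the thioethyl group on the double bond, which should push electron density into it.

The step as drawn is `c1ccc([C:5]#[N+:2][S-:8])cc1.CCS[CH:4]=[CH2:3]>>CCS[C@H:4]1[C:5](c2ccccc2)=[N:2][S:8][CH2:3]1`. The step drawn here, read from left to right, is a 1,3-dipolar cycloaddition of a nitrile sulfide to an alkene. Partner A is `[S-:8][N+:2]#[C:5]c1ccccc1`, which bears N2, C5 and S8, and partner B is `[CH2:3]=[CH:4]SCC`, which bears C3 and C4.

What do the structures themselves say? In partner A, N2 sits between C5 and S8, and the phenyl group stands on C5. In partner B, the thioethyl group stands on C4, and C3 is the unsubstituted end. Two bonds form: C5-C4 and S8-C3. C4-C3 drops to a single bond. C5-N2 is drawn triple on the left and double on the right. The product is a five-membered ring that carries a phenyl group and a thioethyl group on neighbouring carbons.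

How high should the barrier be? The forecaster reasoned that partner B would be the nucleophilic partner and partner A the electrophilic one. It thought that nitrile sulfides were unstable, high-energy dipoles. It expected a small frontier gap toward a partner of this kind, so the addition should run readily.

How long should the forming bonds be at the saddle point? The forecaster reasoned that S8-C3 would be the dominant electronic interaction. It argued that a sulfur-carbon single bond was itself long. The forecaster judged that C5-C4 should be slightly less developed at its substituted carbon C4. Both bonds should still be long.

And the look of the transition state? The ring closure should release energy, and both bonds should stand away from their final lengths. The forecaster concluded that the transition state would be early.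

What kind of path does the calculation describe? The path runs in one stage, and the saddle point carries a single imaginary frequency of 391i cm-1.

How high is that saddle point? Unless the sentence names something else, read every energy as electronic energy at ωB97M-V/def2-TZVP on geometries from B3LYP-D3(BJ)/def2-SVP in the gas phase and every barrier as measured from the separated molecules. The geometry level itself yields a barrier of 5.9 kcal/mol above the separated molecules, in electronic energy at B3LYP-D3(BJ)/def2-SVP in the gas phase. Its parts are these: the 17.7 kcal/mol of electronic energy to distort partner A, the 7.0 kcal/mol of electronic energy to distort partner B and the electronic interaction energy of -18.8 kcal/mol between them add up to the barrier of 5.9 kcal/mol in electronic energy above the separated molecules at B3LYP-D3(BJ)/def2-SVP in the gas phase. Then comes a barrier of 11.3 kcal/mol above the separated molecules, in electronic energy at ωB97M-V/def2-TZVP//B3LYP-D3(BJ)/def2-SVP in the gas phase. The blind forecast of 9.0 kcal/mol for the barrier in electronic energy above the separated molecules at ωB97M-V/def2-TZVP//B3LYP-D3(BJ)/def2-SVP in the gas phase was 2.3 kcal/mol too low.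

What does the finished ring hold in store at the end of the path? The two sides are separated by a reaction energy of -50.3 kcal/mol between the separate, relaxed molecules of the two sides, in electronic energy at ωB97M-V/def2-TZVP//B3LYP-D3(BJ)/def2-SVP in the gas phase.

How long are the forming bonds at the saddle point? The optimised structure has a C5-C4 distance of 2.23 Å at the transition state. The forecast of 2.50 Å for C5-C4 was 0.27 Å too long. At the other end of the dipole the structure has an S8-C3 distance of 2.66 Å. The forecast of 2.45 Å for S8-C3 was 0.21 Å too short. The path ends with a C5-C4 distance of 1.53 Å at the product end of the path and an S8-C3 distance of 1.85 Å.

How far have the bonds come at the saddle point? By bond order is meant the Wiberg bond order in the IAO basis, by charge the IAO charge, at B3LYP-D3(BJ)/def2-SVP. The two new contacts stand at C5-C4 with a bond order of 0.31 at the transition state and S8-C3 with a bond order of 0.29. The bonds inside the partners stand at C5-N2 with a bond order of 2.10 and C4-C3 with a bond order of 1.59. On average the two forming bonds stand at 31% of their change in bond order, and the calculation assigns the pair a synchronicity of 0.98 at the transition state. The blind forecast that the transition state would be early holds: the saddle point is early.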